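`CO[C:10]1=[C:3](C)[C@H:2]2[C:8](=O)[O:11][C@@H:7]1[CH:4]=[C:9]2C(F)(F)F>>O=[C:8]=[O:11].CO[c:10]1[cH:7][cH:4][c:9](C(F)(F)F)[cH:2][c:3]1C`

`CO[C:9]1=[CH:4][C@@H:7]2[O:11][C:8](=O)[C@H:2]1[C:3](C)=[C:10]2OC>>CO[c:9]1[cH:4][cH:7][c:10](OC)[c:3](C)[cH:2]1.O=[C:8]=[O:11]`

One class holds both reactions shown: taken from left to right as drawn, either one is a retro-Diels-Alder loss of carbon dioxide from the bicyclic adduct of a 2-pyrone and an alkyne.

The two reactions differ in one group: the trifluoromethyl member has a trifluoromethyl group on C9, and the methoxy member has a methoxy group there. The left-hand side of each reaction holds one molecule, a bicyclic lactone. Its bridgehead carbons C2 and C7 are joined by three bridges: one through C3 and C10, one through C4 and C9, and the lactone bridge of C8 and O11. The right-hand side holds two molecules. One is carbon dioxide, made up of C8, O11 and the carbonyl oxygen on C8. The other is a benzene ring of the six carbons C2, C3, C10, C7, C4 and C9. Two bonds are gone on the right-hand side: C2-C8 breaks and C7-O11 breaks. In carbon dioxide, O11-C8 rises to a double bond. In the benzene ring, C2-C3, C2-C9, C4-C7 and C7-C10 gain double-bond character, and C3-C10 and C4-C9 give up part of theirs. On the left-hand side, C9 belongs to neither breaking bond; the changed group sits next to an atom of one, as C9 is bonded to C2, and C9 lies two bonds from C7 by way of C4. On the right-hand side, the group stands on the ring at C9, next to C2, the ring carbon that has lost C8, and two ring bonds from C7, the ring carbon that has lost O11.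

Gas phase and electronic energy are common to the four reaction energies; a reaction energy is, for both members, the difference between the separate, relaxed molecules of the two sides, left-hand side subtracted from right-hand side; the four numbers rest on the structures optimised at B3LYP-D3(BJ)/def2-SVP; a difference of 1.0 kcal/mol or less is too close to call; above that, the lower reaction energy is the more negative or less positive one.

At M06-2X/def2-TZVP the trifluoromethyl member shows a reaction energy of -50.6 kcal/mol, the methoxy member one of -45.0 kcal/mol: a difference of 5.6 kcal/mol, and the trifluoromethyl member lies lower.

The trifluoromethyl member's reaction energy at ωB97M-V/def2-TZVP amounts to -47.4 kcal/mol, the methoxy member's to -41.7 kcal/mol; the two differ by 5.7 kcal/mol, with the trifluoromethyl member the lower.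

Subtracting the trifluoromethyl member's reaction energy from the methoxy member's gives the energy of a formal exchange: the methoxy member's reaction forwards, the trifluoromethyl member's backwards.

From M06-2X/def2-TZVP to ωB97M-V/def2-TZVP, +3.2 kcal/mol is the shift of the trifluoromethyl member's reaction energy and +3.3 kcal/mol that of the methoxy member's; with its sign, the difference is +5.6 kcal/mol before and +5.7 kcal/mol after the change, 0.1 kcal/mol apart.

Within the class (329 counted pairs from 247 reactions), by size, reaction energies shift by 2.7 kcal/mol in the median and differences change by 0.2 kcal/mol; eight in ten differences change by no more than 0.3 kcal/mol; ranking is possible at M06-2X/def2-TZVP for 245 pairs: at ωB97M-V/def2-TZVP the ranking comes out the same in 231, opposite in none, too close to call in 14; this pair was itself counted for the class.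

If a further pair from the class is to be judged, no correction is applied: the difference at M06-2X/def2-TZVP is taken over at ωB97M-V/def2-TZVP, and eight times out of ten that misses by 0.3 kcal/mol or less; of the 245 ranked pairs the ranking survives in 231; a difference changes by 0.2 kcal/mol in the median, a reaction energy on its own shifts by 2.7 kcal/mol: at least twice as much; the accuracy of either level is not what these counts test.

Held against that rule, this pair's difference changes by 0.1 kcal/mol, within the rule's 0.3 kcal/mol; the trifluoromethyl member stays the lower member, at M06-2X/def2-TZVP and at ωB97M-V/def2-TZVP.

How often such an estimate holds was counted on some computed cases of the class; for further cases it may hold less often.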